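Where along its path does the saddle point of this step lie, and does the step go with the others of its class?

Let us start with the groups on and beside the reacting atoms, and for that we need the reaction as drawn: `CC(=O)N[C@H]1C[C@@H:9]2[CH:1]=[N:2][C@@:8]1(C)[N:6]=[N:3]2>>CC(=O)N[C@H]1C[CH:9]=[CH:1][N:2]=[C:8]1C.[N:3]#[N:6]`. C8 carries a methyl group and no hydrogen; its other bonds go to N6, to N2 and to a ring carbon. That ring carbon is the neighbour that matters in the drawing: it carries an acetylamino group, with the amide nitrogen sitting directly on it, so the amide group stands one atom away from C8 and touches no reacting atom. C9 carries one hydrogen, and its other bonds go to N3, to C1 and to a ring methylene group. C1 carries one hydrogen as well. N2, N3 and N6 carry no substituent at all. The two carbon ends of the breaking bonds therefore differ: C8 bears the methyl group, C9 bears a hydrogen.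

Now the molecules themselves. The reactant, `CC(=O)N[C@H]1C[C@@H:9]2[CH:1]=[N:2][C@@:8]1(C)[N:6]=[N:3]2`, is a bicyclic frame with C8 and C9 as its bridgeheads and three bridges of two atoms each between them: C1 and N2 in one, N3 and N6 in the next, and the methylene group and the substituted ring carbon in the third. Counting around any two of the bridges gives a six-membered ring. The products are `CC(=O)N[C@H]1CC=CN=C1C`, a six-membered ring with one nitrogen in it, and `N#N`, dinitrogen.

As drawn, from left to right, this step is a retro-Diels-Alder loss of dinitrogen from the bicyclic adduct of an azine and an alkene.

Here is the account of the bonds. C8-N6 breaks and N3-C9 breaks. These are the two links that tie the bridge of N3 and N6 to the rest of the frame. Once they are gone, N3 and N6 leave as dinitrogen, and N6-N3, drawn double in the reactant, is the triple bond of that small molecule. No pair of atoms that was apart in the reactant becomes bonded. The remaining changes lie in the ring that stays: C1-N2 drops to a single bond, C8-N2 rises to a double bond, and C9-C1 rises to a double bond. The methyl group stays on C8, and the acetylamino group stays on its ring carbon beside the untouched methylene group.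

At B3LYP-D3(BJ)/def2-SVP in the gas phase: electronic energies, counted from the minimum at the reactant end of the path; a bond's progress is the share made of its change in Wiberg bond order between the path's two ends. 6.8 kcal/mol is the barrier, -34.3 kcal/mol the reaction energy. At the saddle point C8-N6 measures 1.81 Å (bond order 0.57) and N3-C9 measures 1.83 Å (bond order 0.58). 38%: so far, on the mean, the two breaking bonds have come at the saddle point; over 376 steps of the class, computed alike, the median is 39%, and the middle eight tenths run from 36% to 42%: this step lies inside that span. These steps split at their median reaction energy, -35.3 kcal/mol: the more downhill half has its saddle points at a median of 38%, the other half at 39%: within a point of each other: in this class the two halves do not part; this step is of the less downhill half. Three classes computed alike, in the order of their median reaction energies, each with that median and with the median of how far the bonds have come at its saddle points: this step's own class, 376 steps: -35.3 kcal/mol, 39%; 176 steps of the kind a 6 pi electrocyclic ring closure: -22.7 kcal/mol, 40%; 709 steps of the kind an electrocyclic ring opening of a cyclobutenone to a vinylketene: -1.0 kcal/mol, 59%. On a next step of this step's class allow for 3 points to either side of the class's median: eight of ten or more of its steps lie within that.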